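`COC/[CH:6]=[CH:2]/[CH2:4][O:5][C:1](N(C)C)=[CH2:7]`

You have to make C7-C6 and break O5-C4 in this reaction: `COC/[CH:6]=[CH:2]/[CH2:4][O:5][C:1](N(C)C)=[CH2:7]>>COC[C@H:6]([CH2:7][C:1](N(C)C)=[O:5])[CH:2]=[CH2:4]`. As drawn, from left to right, this step is a Claisen-type [3,3]-sigmatropic rearrangement of an allyl vinyl or allyl aryl ether, sulfide or amine. What is the reactant? It is an open chain in which O5 links two carbons: C4, a methylene, and C1. C1 carries a dimethylamino group and a double bond to C7, a methylene end. From C4 the chain continues to C2, which is double-bonded to C6, and this double bond is drawn trans. C6 bears one hydrogen and a methoxymethyl group. Which other bonds change? C1-O5 rises to a double bond, and C4-C2 rises to a double bond. C7-C1 drops to a single bond, and C2-C6 drops to a single bond. And what do you have on the right? You have a dimethylamide, in which C1 holds O5 as its carbonyl oxygen. C7 is a methylene bridging C1 and C6. C6 is a stereocentre, drawn with one configuration, and it is joined to a vinyl group made of C2 and C4. The level is B3LYP-D3(BJ)/def2-SVP throughout, and the kind of energy is electronic; the geometries are those optimised in the gas phase, and a solvent model enters by single-point energies on them; each barrier stands above the reactant at its lowest located minimum. This step's barrier stands at 20.3 kcal/mol in the gas phase and at 20.0 kcal/mol in a conductor-like polarizable continuum model of toluene: the change of medium shifts the barrier by -0.3 kcal/mol. In the class as counted, 2,229 steps, the median shift of the barrier is -0.6 kcal/mol; eight of ten lie between -1.1 kcal/mol and -0.1 kcal/mol; this step is one of the counted; it lies within that span. Turning to a further step of this class, take 0.6 kcal/mol off its barrier in the gas phase to estimate the one in the conductor-like model of toluene; the margin on that is 0.5 kcal/mol (so far does the span reach from its median); the margin takes up the spread of the shift: how near a continuum model comes to a real solvent is another matter; at 0.5 kcal/mol the margin is over half of the median's 0.6 kcal/mol: the rule says which way the barrier shifts rather than how far. On the present step 20.3 kcal/mol less 0.6 kcal/mol comes out at 19.7 kcal/mol, and the calculation in the conductor-like model of toluene has 20.0 kcal/mol; the two lie 0.3 kcal/mol apart, inside the margin; with nothing taken off the gap would be the same, 0.3 kcal/mol.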